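`COc1ccc([CH2:5][C:2][O:6]C)cc1`

H5-C2 has to be made and H5-C5 has to be broken in this reaction, drawn here with its labels: `COc1ccc([CH2:5][C:2][O:6]C)cc1>>COc1ccc(/[CH:5]=[CH:2]\[O:6]C)cc1`. As drawn, from left to right, this step is a 1,2-shift of hydrogen in a singlet carbene.

On the left stands the carbene, and I read it from the ring outward. The ring is a six-membered benzene ring with two groups opposite each other. One is a methoxy group, a spectator here, since none of its bonds changes. The other is C5, a methylene carbon that bears two hydrogens, one of which I call H5, and is joined to the ring and to C2. C2 is the carbon I keep my eye on. As drawn it has two neighbours, C5 and O6, and no hydrogen at all: this is the carbene centre. O6 carries a methyl group, so C2 bears a second methoxy group of the molecule. No formal charge is drawn anywhere.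

Now the bookkeeping. H5 sits on C5 on the left and on C2 on the right, and these two carbons are neighbours: H5-C5 breaks and H5-C2 forms. C5-C2 is a single bond on the left and rises to a double bond on the right. O6-C2 is drawn as a single bond on both sides. Nothing enters or leaves, so the two structures are isomers.

The product is an enol ether. In its new double bond, C5 bears the ring and one hydrogen, and C2 bears the methoxy group and the former H5, with the ring and O6 drawn on the same side.

B3LYP-D3(BJ)/def2-SVP for energies, geometries and harmonic frequencies alike, an ideal gas at 298.15 K and 1 atm; in this class one molecule passes through the saddle point, and barriers count from the reactant at its lowest located minimum. Added here are the changes in zero-point energy and thermal enthalpy and the entropy term, which is minus the temperature times the change in entropy. 22.5 kcal/mol in electronic energy, 19.6 kcal/mol in free energy: a correction of -2.9 kcal/mol. The entropy term alone comes to -0.3 kcal/mol: a single molecule keeps its translation and nearly all its rotation on the way to the saddle point. Four in five of 117 counted reactions of the class show a correction from -2.6 kcal/mol to -0.8 kcal/mol, median -1.6 kcal/mol; here it lies under that range. Taking 1.6 kcal/mol off the electronic barrier of each of these reactions gave the one in free energy to within 1.0 kcal/mol in at least four cases in five: the margin to keep. For this reaction the median correction gives 20.9 kcal/mol, the computed barrier 19.6 kcal/mol: a gap of 1.3 kcal/mol, outside the margin.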